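To the forecaster, the first point of interest in this step was a dipole with bare methylene ends on both sides of its nitrogen. The step as drawn is `C[N+:9](=[CH2:8])[CH2-:3].C/[CH:4]=[CH:1]\OC(F)(F)F>>C[N:9]1[CH2:8][C@H:4](C)[C@H:1](OC(F)(F)F)[CH2:3]1`. The step drawn here, read from left to right, is a 1,3-dipolar cycloaddition of an azomethine ylide to an alkene. Partner A is `[CH2:8]=[N+:9]([CH2-:3])C`, which bears C3, C8 and N9, and partner B is `C/[CH:4]=[CH:1]\OC(F)(F)F`, which bears C1 and C4.

In partner A, N9 carries the formal positive charge and a methyl group, and C3 carries the formal negative charge. In partner B, C1 bears the trifluoromethoxy group, C4 bears a methyl group, and these two carbons share a double bond. Two bonds form, C8-C4 and C3-C1, and they close a five-membered ring that contains N9. C8-N9 drops to a single bond, and so does C4-C1.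

The forecaster reasoned that a dipole with no stabilising substituent on either end should be high-lying and very nucleophilic. The forecaster judged that the oxygen on the alkene should make it an imperfect partner for such a dipole. The forecaster argued that the three fluorines should pull electron density off that oxygen, so the mismatch should stay mild. The forecaster inferred a figure for the barrier from this balance. The forecaster reasoned that C1 should be able to stabilise positive charge, so the dipole should engage C4 as the electrophilic site, but this mistakes the polarity, since donation from the oxygen makes C4 the nucleophilic end of the alkene. It reasoned from that mistaken premise that C8-C4 should be the shorter forming bond, while C3-C1 should lag. The forecaster concluded that a dipole this reactive and a strongly exothermic step should bring an early transition state with long forming bonds.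

Now the calculation. The setting, unless another is named: electronic energy, ωB97M-V/def2-TZVP//B3LYP-D3(BJ)/def2-SVP, the gas phase, with a barrier measured from the complex of the two partners. The frontier orbitals offer a place to begin, and the calculation places the HOMO of partner A at -4.2 eV at B3LYP-D3(BJ)/def2-SVP and the HOMO of partner B at -7.0 eV at B3LYP-D3(BJ)/def2-SVP. The gap from the HOMO of partner A to the LUMO of partner B at B3LYP-D3(BJ)/def2-SVP, 4.4 eV, is smaller than the gap from the HOMO of partner B to the LUMO of partner A at B3LYP-D3(BJ)/def2-SVP, 7.0 eV.

How high is the climb to the saddle point? With the saddle point and the minima on both sides kept as optimised at B3LYP-D3(BJ)/def2-SVP, the barrier in electronic energy above the complex of the two partners in the gas phase comes to 4.5 kcal/mol at B3LYP-D3(BJ)/def2-SVP, 3.6 kcal/mol at B3LYP-D3(BJ)/6-31G(d), 4.6 kcal/mol at M06-2X/6-311+G(d,p), 5.6 kcal/mol at ωB97X-D/def2-SVP and 5.9 kcal/mol at ωB97M-V/def2-TZVP. The blind forecast of 10.0 kcal/mol for the barrier in electronic energy above the complex of the two partners at ωB97M-V/def2-TZVP//B3LYP-D3(BJ)/def2-SVP in the gas phase was 4.1 kcal/mol too high. The step as a whole comes with a reaction energy of -69.3 kcal/mol between the minima at the two ends of the path, in electronic energy at ωB97M-V/def2-TZVP//B3LYP-D3(BJ)/def2-SVP in the gas phase.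

The geometry comes next. The saddle point is endo, with its reacting atoms in a ring of five, and the path runs in one stage. The optimised structure has a C8-C4 distance of 2.48 Å at the transition state. The forecast of 2.20 Å for C8-C4 was 0.28 Å too short. The second new bond appears in the same structure with a C3-C1 distance of 2.46 Å. The forecast of 2.40 Å for C3-C1 was 0.06 Å too short, which counts as a hit. At the other end of the path, the two bonds stand at a C8-C4 distance of 1.54 Å at the product end of the path and a C3-C1 distance of 1.54 Å.

Lengths are one scale, and electron counts give another. By bond order is meant the Wiberg bond order in the IAO basis, by charge the IAO charge, at B3LYP-D3(BJ)/def2-SVP. On C8 the charge runs from a charge of -0.38 e on C8 at the reactant end of the path to a charge of -0.30 e on C8 at the transition state. On C3 it runs from a charge of -0.38 e on C3 at the reactant end of the path to a charge of -0.29 e on C3 at the transition state. The saddle point shows a C8-C4 bond order of 0.25 and a C3-C1 bond order of 0.24. The three bonds already present in the partners appear there with a C8-N9 bond order of 1.34, a C4-C1 bond order of 1.64 and an N9-C3 bond order of 1.35. On average the two forming bonds stand at 23% of their change in bond order, with a synchronicity of 0.99 at the transition state. At the transition state, C8-C4 and C3-C1 are about equally far along, and along the path C8-C4 and C3-C1 change together. On the position of the saddle point along the path, the blind forecast that the transition state would be early holds: the transition state is early.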